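`[N-:2]=[N+:1]=[O:7].CCOC(=O)[CH:8]=[C:6](C)C>>CCOC(=O)[C@H:8]1[N:2]=[N:1][O:7][C:6]1(C)C`

`[N-:2]=[N+:1]=[O:7].C[C:6](C)=[CH:8]Oc1ccccc1>>C[C:6]1(C)[O:7][N:1]=[N:2][C@@H:8]1Oc1ccccc1`

The two reactions shown share their class: either one, taken from left to right as drawn, is a 1,3-dipolar cycloaddition of nitrous oxide to an alkene.

The one change between the two structures is a single group: an ethoxycarbonyl group, attached through its carbonyl carbon, stands in the ethoxycarbonyl member where the phenoxy member has a phenoxy group, attached through its oxygen. The left-hand side of each reaction holds two separate molecules. One is nitrous oxide, the chain N2, N1, O7, drawn with a formal negative charge on N2 and a formal positive charge on N1. The other is the alkene, with its double bond between C6 and C8; C6 carries two methyl groups. The right-hand side of each reaction holds one molecule, a five-membered ring of C6, C8, N2, N1 and O7. This ring has two new bonds, O7-C6 and N2-C8. C6-C8 drops to a single bond, and O7-N1 drops to a single bond as well. The formal charges on N2 and N1 are gone. The changed group sits directly on C8 on both sides: on the left-hand side on a carbon of the alkene double bond, and on the right-hand side on the ring carbon bonded to N2.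

What is compared throughout is the electronic reaction energy at B3LYP-D3(BJ)/def2-SVP; lower means more negative or less positive, and a lower member is named only where the two differ by more than 1.0 kcal/mol; a reaction energy is, for both members, the difference between the separate, relaxed molecules of the two sides, left-hand side subtracted from right-hand side; the structures of reactants and products were optimised once, in the gas phase, and both media use them.

The ethoxycarbonyl member's reaction energy in the gas phase amounts to -3.1 kcal/mol, the phenoxy member's to -8.0 kcal/mol; the difference comes to 4.9 kcal/mol, and the lower value belongs to the phenoxy member.

The ethoxycarbonyl member has a reaction energy of -5.2 kcal/mol in a conductor-like polarizable continuum model of acetonitrile, the phenoxy member one of -9.8 kcal/mol; the two differ by 4.6 kcal/mol, with the phenoxy member the lower.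

Run the phenoxy member's reaction forwards and the ethoxycarbonyl member's backwards, on paper: the energy of that exchange is the phenoxy member's reaction energy less the ethoxycarbonyl member's.

From the gas phase to the conductor-like model of acetonitrile, -2.1 kcal/mol is the shift of the ethoxycarbonyl member's reaction energy and -1.8 kcal/mol that of the phenoxy member's: the difference goes from -4.9 kcal/mol to -4.6 kcal/mol, a change of 0.3 kcal/mol.

The count for this class covers 242 pairs built from 211 reactions: by size, reaction energies shift by 1.8 kcal/mol in the median and differences change by 0.6 kcal/mol; eight in ten differences change by no more than 1.3 kcal/mol; 177 pairs can be ranked in the gas phase, and in the conductor-like model of acetonitrile the ranking is unchanged in 161, reversed in 1 and lost, as too close, in 15; this pair was itself counted for the class.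

If a further pair from the class is to be judged, carry the difference in the gas phase over unchanged; eight times out of ten the difference in the conductor-like model of acetonitrile lies within 1.3 kcal/mol of that; in 161 of the 177 ranked pairs the lower member stays the same; for a single reaction energy the median shift is 1.8 kcal/mol: at least twice a difference's 0.6 kcal/mol; the 1.3 kcal/mol reflects how the differences scatter, not how accurate the continuum model is.

The rule, applied to this pair, misses by 0.3 kcal/mol, within the 1.3 kcal/mol allowed; and the phenoxy member keeps the lower reaction energy from the gas phase to the conductor-like model of acetonitrile.

How often such an estimate holds was counted on some computed cases of the class; for further cases it may hold less often.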